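Which bonds change in the step `C[Si](C)(C)[C:5]#[N+:3][O-:6].O=C[C:4](Cl)=[CH2:1]>>C[Si](C)(C)[C:5]1=[N:3][O:6][CH2:1][C@:4]1(Cl)C=O`, and how high is its barrier?

On the left stands a nitrile oxide: C5 carries a trimethylsilyl group and is triply bonded to N3, and N3 carries O6. N3 bears a formal positive charge and O6 a formal negative charge, so this unit of three atoms has C5 and O6 as its ends. The second reactant is an aldehyde with a chlorine atom next to the formyl group: C4 bears both of them and is doubly bonded to C1, a methylene end with two hydrogens and no other group. The alkene therefore offers two ends of different kinds, one carbon with both substituents and one without any.

Two pairings of ends exist, and the product as drawn shows which one this step takes: the silyl-bearing carbon joins the carbon with chlorine and formyl, and the oxygen joins the methylene end. Two bonds form: C5-C4 forms and O6-C1 forms. C4-C1 drops to a single bond, and C5-N3 is a double bond in the product. The product holds a ring of five atoms, running C5, N3, O6, C1, C4, and it carries no formal charges. C4 is now a ring carbon with four different neighbours: C5, C1, the chlorine atom and the formyl carbon. The trimethylsilyl group stays on C5, and the formyl group and the chlorine atom stay on C4. At the saddle point the reacting atoms form a ring of five atoms, and the formyl C=O is s-trans to the reacting C4-C1 double bond. All this comes from the structures; the height of the barrier has to come from the calculation.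

No structure was relaxed in a solvent: each number there rests on single points at the gas-phase geometries and is set against the gas phase; energies are electronic, at B3LYP-D3(BJ)/def2-SVP, the barrier counted from the complex of the two partners; 0.5 kcal/mol or less counts as about the same. In the calculation, the step has a barrier of 20.8 kcal/mol in the gas phase. For acetonitrile, the conductor-like model lowers the barrier by 0.3 kcal/mol; SMD lowers it by 0.7 kcal/mol: the first counts as about the same as in the gas phase. For toluene, the conductor-like model lowers the barrier by 0.2 kcal/mol; SMD lowers it by 0.2 kcal/mol: both count as about the same as in the gas phase. In the conductor-like model the barrier comes out about the same in acetonitrile and in toluene: 0.1 kcal/mol apart. By charge is meant the IAO charge. The labelled atoms are the carbons C1, C4 and C5, the nitrogen N3 and the oxygen O6: at them C5-C4 and O6-C1 form, C4-C1 drops to a single bond, C5-N3 is drawn triple on the left and double on the right, and N3-O6 is drawn single on both sides. Signs aside, the labelled atoms bear 0.34 e less charge at the transition state than at the reactant end of the path. In every 100 steps computed alike whose labelled atoms bear over 0.10 e less charge, signs aside, at the transition state, acetonitrile in the conductor-like model lowers the barrier in 31, raises it in 33 and leaves it about the same in 36: this step belongs to the 36 with about the same barrier; in SMD acetonitrile lowers this step's barrier.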